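Student: What does the transition state of this rearrangement look like, how high does it lie, and how near did a forecast from the bare structures come?

Tutor: Let us begin with what the forecaster could see. It had the two drawn structures, the reactant `C[C:8](C)(O[C:1](N)=[O:5])[C:6](=O)O` and the product `C[C:8]1(C)O[C:1]1(N)[O:5][C:6](=O)O`, and it had been told which bonds change. It had no geometry, no energy and no number of any kind. Read the drawings yourself. In the reactant, C8 carries two methyl groups, the acid carbon C6, and an ether oxygen that leads on to the carbamate carbon C1. C1 bears an amino group and the carbonyl oxygen O5. In the product, C8-C6 is broken, C6-O5 is a new bond, and C8-C1 closes a ring of three atoms with the ether oxygen that already joined the two carbons. The four reacting atoms C8, C1, O5 and C6 make up the ring of four atoms at the transition state.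

Now the reasoning. The forecaster thought that nothing in the reactant prepares the way for this step. It reasoned that an ordinary carbon-carbon single bond would have to give way with no help beyond the carbonyl oxygen reaching for the departing carbon. It argued that C1 would have to give up its carbonyl character and become a saturated ring carbon. The forecaster judged that the product should lie above the reactant in energy, since a carboxylic acid and a carbamate would be traded for a three-membered ring. From this the forecaster inferred that the transition state should look like the product, and it pictured the migrating carbon already close to O5 and the ring bond already drawn in. For the barrier, the forecaster expected a very high value, since several bonds would have to change at once with no driving force behind them.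

Then the calculation, starting with geometry. The ring-closing bond comes first in our walk through the saddle point, where the optimised structure has C8-C1 measuring 1.93 Å at the transition state, against C8-C1 measuring 1.48 Å at the product end of the path. On this distance, the blind forecast of 1.95 Å for C8-C1 at the transition state was 0.02 Å too long, which counts as a hit. The bond that takes up the migrating carbon appears with C6-O5 measuring 1.51 Å, and it ends as C6-O5 measuring 1.35 Å at the product end of the path. The blind forecast of 1.80 Å for C6-O5 at the transition state was 0.29 Å too long. The bond that is given up starts as C8-C6 measuring 1.56 Å at the reactant end of the path and the saddle point has C8-C6 measuring 2.22 Å at the transition state. The structure is a true saddle point with a single imaginary frequency of 644i cm-1.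

Lengths tell how close the atoms are; how much bonding there is between them is a separate question. A word on terms: by bond order is meant the Wiberg bond order in the IAO basis, by charge the IAO charge, at B3LYP-D3(BJ)/def2-SVP. For the migrating carbon's new bond, C6-O5 has covered 67% of the way to its product bond order at the transition state, and for its old one, C8-C6 has covered 68% of the way to its product bond order. For the ring closure, C8-C1 has covered 31% of the way to its product bond order. Averaged over them, the three forming and breaking bonds have made 55% of their change in bond order on average. As to where on the path the saddle point stands, the blind forecast that the transition state would be late does not hold: the transition state is central.

That leaves the energies, and here a convention is needed: what follows is electronic energy at ωB97M-V/def2-TZVP on geometries from B3LYP-D3(BJ)/def2-SVP in the gas phase wherever nothing else is named, with each barrier counted from the minimum at the reactant end of the path. The two ends of the path are separated by a reaction energy of 33.4 kcal/mol in electronic energy between the minima at the two ends of the path at ωB97M-V/def2-TZVP//B3LYP-D3(BJ)/def2-SVP in the gas phase. The climb to the saddle point comes out as a barrier of 91.0 kcal/mol in electronic energy above the minimum at the reactant end of the path at ωB97M-V/def2-TZVP//B3LYP-D3(BJ)/def2-SVP in the gas phase. Set against that figure, the blind forecast of 72.0 kcal/mol for the barrier in electronic energy above the minimum at the reactant end of the path at ωB97M-V/def2-TZVP//B3LYP-D3(BJ)/def2-SVP in the gas phase was 19.0 kcal/mol too low.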